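`COC[C:4]#[N+:7][S-:6].COC(=O)[C:2]#[N:3]`

Read the drawing and nothing else. A methoxymethyl group sits on C4, so an oxygen stands one carbon away from that atom. C4 is tied by a triple bond to N7, N7 carries the formal positive charge, and S6, bonded to N7, carries the formal negative charge. In the second molecule a methyl ester group sits on C2, and its carbonyl carbon stands directly next to C2. C2 is tied by a triple bond to N3, which carries no other group. The reaction as drawn joins these two molecules: `COC[C:4]#[N+:7][S-:6].COC(=O)[C:2]#[N:3]>>COC[c:4]1[n:7][s:6][c:2](C(=O)OC)[n:3]1`.

The step drawn here, read from left to right, is a 1,3-dipolar cycloaddition of a nitrile sulfide to a cyano group.

Count what the drawing demands. Two bonds form, C4-N3 and S6-C2. N7 stays bonded to C4 and to S6, and N3 stays bonded to C2. The formal charges of the first molecule are gone from the drawn product. That product holds a five-membered ring with two substituents. The methoxymethyl group stays on C4 and the ester group stays on C2. S6 stands in the ring between N7 and C2, and N3 stands between C2 and C4.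

The drawing withholds distances, heights and the place of the saddle point. Those go to the calculation, one question at a time. A sceptic wants the terms stated. Energies are given in electronic energy at B3LYP-D3(BJ)/def2-SVP in the gas phase and a barrier is counted from the complex of the two partners, unless something else is named. The bond orders are of Wiberg's kind, in the IAO basis and the charges are IAO charges.

How far apart are C4 and N3 at the outset, and S6 and C2? Once 1% of the stretch of the path in which the bonds change lies behind, the electronic energy at B3LYP-D3(BJ)/def2-SVP in the gas phase has come to 5.3 kcal/mol above the complex of the two partners; C4-N3 measures 2.49 Å (bond order 0.06), S6-C2 measures 2.92 Å (0.08).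

The path runs in one stage.

For the pair C4-N3 and S6-C2, where does the transition state lie? The transition state comes at 33% of the stretch of the path in which the bonds change.

What does it cost to bring C4 to N3 and S6 to C2 that far? The calculation finds a 10.7 kcal/mol barrier in electronic energy above the complex of the two partners at B3LYP-D3(BJ)/def2-SVP in the gas phase. Beside it stands a 12.2 kcal/mol barrier in electronic energy above the complex of the two partners at ωB97M-V/def2-TZVP//B3LYP-D3(BJ)/def2-SVP in the gas phase.

How far have C4-N3 and S6-C2 changed there? At the transition state the two forming bonds stand, on average, at 23% of their change in bond order; under 40% counts as early and over 60% as late, so it is early; the per cent of the stretch measures something else, the place on the way.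

Past the saddle point, what do C4-N3 and S6-C2 look like? Once 75% of the stretch of the path in which the bonds change lies behind, the electronic energy at B3LYP-D3(BJ)/def2-SVP in the gas phase has come to 16.7 kcal/mol below the complex of the two partners; C4-N3 measures 1.48 Å (bond order 1.03), S6-C2 measures 2.19 Å (0.78). At 75% of that stretch the path is not yet at its end: the energy there lies 30.1 kcal/mol above the minimum at the product end of the path. The whole step comes to a -46.8 kcal/mol reaction energy in electronic energy between the minima at the two ends of the path at B3LYP-D3(BJ)/def2-SVP in the gas phase.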